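The forecaster had before it only the two drawn structures, `C[c:8]1o[c:9](N)[n:6][c:3]1O` and `C[C:8]12O[C:9]1(N)[N:6]=[C:3]2O`, the bonds that change, and the level and medium at which the answer was wanted. It had no energy, no length and no bond order of the path. What can be read off the drawings is this. The reactant is a five-membered ring that holds one oxygen and one nitrogen; C8 carries a methyl group, C9 an amino group and C3 a hydroxyl group. C8 and C9 are the two carbons joined to the ring oxygen. In the product these two carbons are bonded to each other, so the oxygen now sits in a three-membered ring, and that ring shares an edge with a four-membered ring made of C8, C9, N6 and C3. The bond C9-C8 forms, and no bond of the drawing is cut. In labelled form the step is `C[c:8]1o[c:9](N)[n:6][c:3]1O>>C[C:8]12O[C:9]1(N)[N:6]=[C:3]2O`.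

From these structures the forecaster reasoned that two costs would set the barrier. It expected the delocalisation of the five-membered ring to be given up entirely. It also expected the fused small rings of the product to be costly, with C8 and C9 each forced into a four-coordinate arrangement. The forecaster judged that the methyl and amino groups should stabilise the reactant more than the product, and that the hydroxyl group would stay a spectator. The forecaster concluded that the step should be strongly uphill. On this ground it expected a transition state that would look like the product, since C8 and C9 would have to come close to a normal single-bond distance before the new bond could pay anything back. The barrier, it thought, would amount to the greater part of the reaction energy and some further cost of reorganisation.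

The geometry of the saddle point comes next. The forming bond closes a ring of three atoms there, through the spectator ring oxygen, while the reacting atoms C8, C9, N6 and C3 form the four-membered ring, and the stationary point carries a single imaginary frequency of 667i cm-1. The optimised saddle point has C9-C8 measuring 1.74 Å at the transition state, to be set beside C9-C8 measuring 1.48 Å at the product end of the path. On this distance, the blind forecast of 1.85 Å for C9-C8 at the transition state was 0.11 Å too long, which counts as a hit.

How far the bonding has come is a separate question, and it needs a definition: charges are IAO charges and bond orders are Wiberg bond orders in the IAO basis, at B3LYP-D3(BJ)/def2-SVP. By this count the calculation finds C9-C8 with a bond order of 0.46 at the transition state, and C9-C8 has made 47% of its change in bond order. Around the four-membered ring in the making stand C3-C8 with a bond order of 1.11, C3-N6 with a bond order of 1.47 and C9-N6 with a bond order of 0.99. As to the course of these changes, along the path the bonds change in one stage. The charges at the two carbons that join can be followed as well. C8 goes from 0.05 e on C8 at the reactant end of the path to -0.06 e on C8 at the transition state. For its partner the corresponding values are 0.42 e on C9 at the reactant end of the path and 0.53 e on C9 at the transition state. Concerning the place of the saddle point along the path, the blind forecast that the transition state would be late does not hold: the transition state is central.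

There remain the energies, for which a convention has to be fixed: barriers are counted from the minimum at the reactant end of the path; unless something else is named they are given in electronic energy, in the gas phase, at ωB97M-V/def2-TZVP//B3LYP-D3(BJ)/def2-SVP. The two ends of the path are separated by a reaction energy in electronic energy between the minima at the two ends of the path at ωB97M-V/def2-TZVP//B3LYP-D3(BJ)/def2-SVP in the gas phase that comes to 60.3 kcal/mol. For the height of the saddle point three functionals are available on one and the same geometry. The functional of the geometry optimisation itself yields a 77.1 kcal/mol barrier in electronic energy above the minimum at the reactant end of the path at B3LYP-D3(BJ)/def2-SVP in the gas phase. A second functional in the triple-zeta basis leads to a 74.3 kcal/mol barrier in electronic energy above the minimum at the reactant end of the path at M06-2X/def2-TZVP//B3LYP-D3(BJ)/def2-SVP in the gas phase. The reference treatment of this discussion gives a 73.0 kcal/mol barrier in electronic energy above the minimum at the reactant end of the path at ωB97M-V/def2-TZVP//B3LYP-D3(BJ)/def2-SVP in the gas phase. The blind forecast of 78.0 kcal/mol for the barrier in electronic energy above the minimum at the reactant end of the path at ωB97M-V/def2-TZVP//B3LYP-D3(BJ)/def2-SVP in the gas phase was 5.0 kcal/mol too high.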